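The question is this: for the step `C/[N:8]=[C:9](\O)[C:1](C)(O)[C:5](C)=O>>C[N:8]([C:5](C)=O)/[C:9](O)=[C:1](\C)O`, how high is the barrier, and how far does that number differ from level to level?

C1 carries a methyl group, a hydroxyl group and the acetyl group, whose carbonyl carbon is C5. Its fourth neighbour is C9, which bears a hydroxyl group and a double bond to N8, and N8 carries a methyl group. On the product side, N8 carries three groups: its methyl group, the acetyl group and C9. C9 keeps its hydroxyl group and now has a double bond to C1, which keeps its methyl and hydroxyl groups. So the acetyl group has moved from C1 to N8. The new bond N8-C5 forms and C5-C1 breaks. In the same step, C9-C1 rises to a double bond and N8-C9 drops to a single bond. At the saddle point the reacting atoms N8, C9, C1 and C5 form a ring of four atoms.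

The saddle point and the minima on both sides were optimised at B3LYP-D3(BJ)/def2-SVP, and every other level named here is a single point on those geometries. How high is that saddle point, and what does each other level do to the number? Throughout, energies are given in electronic energy at B3LYP-D3(BJ)/def2-SVP in the gas phase, unless something else is named, and a barrier is counted from the minimum at the reactant end of the path.

Take the levels by their names, beginning with the one that shares its basis set with the geometry's own level. In electronic energy in the gas phase, the change from B3LYP-D3(BJ)/def2-SVP to B3LYP/def2-SVP//B3LYP-D3(BJ)/def2-SVP moves the barrier, counted from the minimum at the reactant end of the path, by 0.2 kcal/mol, which counts as about the same. Next come the two levels that share a basis set of their own, taken one at a time. In electronic energy in the gas phase, the change from B3LYP-D3(BJ)/def2-SVP to M06-2X/def2-TZVP//B3LYP-D3(BJ)/def2-SVP raises the barrier, counted from the minimum at the reactant end of the path, by 1.8 kcal/mol. Turning to the remaining level, in electronic energy in the gas phase, the change from B3LYP-D3(BJ)/def2-SVP to ωB97M-V/def2-TZVP//B3LYP-D3(BJ)/def2-SVP raises the barrier, counted from the minimum at the reactant end of the path, by 1.8 kcal/mol.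

What are the barriers themselves? The geometry's own level yields a barrier in electronic energy above the minimum at the reactant end of the path at B3LYP-D3(BJ)/def2-SVP in the gas phase that comes to 40.4 kcal/mol. In the order used above, the first single point gives a barrier in electronic energy above the minimum at the reactant end of the path at B3LYP/def2-SVP//B3LYP-D3(BJ)/def2-SVP in the gas phase that comes to 40.3 kcal/mol. Next stands a barrier in electronic energy above the minimum at the reactant end of the path at M06-2X/def2-TZVP//B3LYP-D3(BJ)/def2-SVP in the gas phase that comes to 42.2 kcal/mol. The remaining single point gives a barrier in electronic energy above the minimum at the reactant end of the path at ωB97M-V/def2-TZVP//B3LYP-D3(BJ)/def2-SVP in the gas phase that comes to 42.2 kcal/mol.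

What separates the two ends of the path? The geometry's own level assigns the step a -3.2 kcal/mol reaction energy in electronic energy between the minima at the two ends of the path at B3LYP-D3(BJ)/def2-SVP in the gas phase. The first single point yields a -3.3 kcal/mol reaction energy in electronic energy between the minima at the two ends of the path at B3LYP/def2-SVP//B3LYP-D3(BJ)/def2-SVP in the gas phase. Next comes a -2.8 kcal/mol reaction energy in electronic energy between the minima at the two ends of the path at M06-2X/def2-TZVP//B3LYP-D3(BJ)/def2-SVP in the gas phase. The remaining single point gives a -1.3 kcal/mol reaction energy in electronic energy between the minima at the two ends of the path at ωB97M-V/def2-TZVP//B3LYP-D3(BJ)/def2-SVP in the gas phase.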